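`C/[N:6]=[CH:1]/[C:7](C1CCC1)=[CH:2]\[O:3][C:9](C)=O`

N6-C9 forms and O3-C9 breaks in the reaction as drawn: `C/[N:6]=[CH:1]/[C:7](C1CCC1)=[CH:2]\[O:3][C:9](C)=O>>C[N:6](/[CH:1]=[C:7](/C1CCC1)[CH:2]=[O:3])[C:9](C)=O`. As drawn, from left to right, this step is a 1,5-shift of an acyl group from oxygen to nitrogen.

The left side is a single molecule whose reacting atoms form a five-atom chain: N6, C1, C7, C2, O3. N6 is the nitrogen of an imine; it carries a methyl group and is double-bonded to C1. C1 bears one hydrogen and is joined to C7. C7 carries a cyclobutyl group and is double-bonded to C2. C2 bears one hydrogen and is joined to O3, the oxygen of an enol acetate. C9 is the acetyl carbon on O3, with its own methyl group and its carbonyl oxygen.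

The right side is a single molecule too, an amide and an aldehyde in one. N6 now carries the methyl group and the acetyl group, and C9 is an amide carbonyl carbon. N6-C1 drops to a single bond. C1-C7 rises to a double bond. C7-C2 drops to a single bond. C2-O3 rises to a double bond, with C2 as the aldehyde carbon, bearing its one hydrogen, and O3 as the aldehyde oxygen.

Each reaction energy is taken between the reactant and the product, each at its lowest located minimum; the comparison is of electronic energies in the gas phase; one set of geometries, optimised at B3LYP-D3(BJ)/def2-SVP, serves both levels. At B3LYP-D3(BJ)/def2-SVP this step's reaction energy is -4.9 kcal/mol; at B3LYP-D3(BJ)/def2-TZVP it is -3.7 kcal/mol: the reaction energy shifts by +1.2 kcal/mol. Within the class, over 156 counted steps, the same change of level shifts the reaction energy by +1.5 kcal/mol in the median, by +0.6 kcal/mol to +2.4 kcal/mol in eight of ten; this step, one of those counted, lies inside that span. For a further step of this class, the class's rule gives that step's reaction energy at B3LYP-D3(BJ)/def2-TZVP as the one at B3LYP-D3(BJ)/def2-SVP plus 1.5 kcal/mol, give or take 0.9 kcal/mol (how far that span reaches from its median); the margin is on the shift between the two levels alone, not on how accurate either level is. Worked on this step, -4.9 kcal/mol plus 1.5 kcal/mol makes -3.4 kcal/mol; the calculation at B3LYP-D3(BJ)/def2-TZVP has -3.7 kcal/mol, a gap of 0.3 kcal/mol, inside the margin.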